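In `C[OH:5].[H]/N=[CH:8]/[C:9](=C)C>>C=[C:9](C)[O:5]C.N=[CH2:8]`, O5 of methanol carries a methyl group and the hydrogen H5, C8 of the imine carries one hydrogen and a double bond to a nitrogen that bears one hydrogen, and the neighbouring C9 carries a methyl group and a double bond to a methylene end. In this step a carbon-hydrogen bond forms, a carbon-oxygen bond forms, a carbon-carbon bond breaks and a hydrogen-oxygen bond breaks; the steps of its class, steps that start from two molecules, taken from a public data set and computed anew, all share this pattern of bonds between the same elements. Membership goes by the changing bonds and by which of them share an atom, not by what else the molecules bear; the largest member has 10 non-hydrogen atoms. A single bond, C9-C8, links the imine carbon of `[H]/N=[CH:8]/[C:9](=C)C` to the alkene carbon; this bond breaks, and the molecule is cut there into two fragments. In `C[OH:5]` the bond that breaks is O5-H5. H5-C8 forms, so the hydroxyl hydrogen ends on the imine carbon, and O5-C9 forms, so the oxygen ends on the alkene carbon. At the saddle point O5, H5, C8 and C9 form a ring of four atoms. New in the products are the methoxy group on C9 of the enol ether `C=C(C)OC` and the second hydrogen on C8 of methanimine, `C=N`. The two barriers are taken from the separated molecules; one level serves throughout, B3LYP-D3(BJ)/def2-SVP, for geometries and harmonic frequencies too; free energies are for ideal gases at 1 atm each, 298.15 K; in this class two molecules meet at the saddle point. To reach a free energy of activation the electronic barrier is corrected for zero-point energy, for thermal enthalpy and, through minus the temperature times its change, for entropy. This step's barrier is 88.8 kcal/mol in electronic energy and 96.6 kcal/mol in free energy: a correction of +7.8 kcal/mol. Two molecules become one unit at the saddle point, so free motion turns into vibration: the entropy term alone comes to +12.1 kcal/mol. +7.8 kcal/mol is the median correction over 66 of the class's steps, and +6.5 kcal/mol to +9.8 kcal/mol holds four in five of them; the step told here lies inside that range. To estimate a further step of this class, add 7.8 kcal/mol to its electronic barrier and expect to be within 2.0 kcal/mol, as for at least four in five counted steps. Applied here the rule yields 96.6 kcal/mol, the calculation 96.6 kcal/mol; that leaves 0.0 kcal/mol, which is inside the margin. B3LYP-D3(BJ)/def2-SVP puts this step's electronic barrier too low: on the same geometries ωB97M-V/def2-TZVP gives 97.7 kcal/mol.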